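Reading `[H]/N=[CH:2]\[NH:9][C:8](C=C)=[CH2:7]>>[H]/N=[CH:2]\[CH2:7]/[C:8](C=C)=[N:9]\[H]` as drawn: C2 bears one hydrogen and a double bond to an unlabelled imine nitrogen that has its own hydrogen, N9 bears one hydrogen, C8 bears a vinyl group, and C7 is a methylene end. The bonds that change in this step: a carbon-carbon bond forms, a carbon-nitrogen bond breaks, a carbon-nitrogen single bond becomes a double bond and a carbon-carbon double bond becomes a single bond; the members of its class, steps that start from one molecule, drawn from two public data sets and recomputed here, share this pattern. For the class it counts which bonds change and which of them share an atom, nothing else in the molecule; no member has more than 10 non-hydrogen atoms.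

The reactant `[H]/N=[CH:2]\[NH:9][C:8](=[CH2:7])C=C` is an open chain: N9 joins C2 to C8, and C8, C7 and the vinyl group make up a diene with N9 on an inner carbon. N9, C8 and C7 form a three-atom stretch, and C2 is bonded to its nitrogen end. The other end, C7, is the atom that C2 bonds to in this step: C7-C2 forms and C2-N9 breaks. C8-N9 rises to a double bond and C7-C8 drops to a single bond. At the saddle point the reacting atoms C2, N9, C8 and C7 form a ring of four atoms. In the product `[H]/N=[CH:2]\[CH2:7]/[C:8](C=C)=[N:9]\[H]`, C7 is a methylene linking C2 and C8, and N9 is an imine nitrogen on C8 bearing one hydrogen; the chain has an imine on each side of C7.

Both barriers count from the minimum at the reactant end of the path, at B3LYP-D3(BJ)/def2-SVP in the gas phase, with geometries and harmonic frequencies of that level; in this class one molecule passes through the saddle point. The energy that vibrations keep at absolute zero, the zero-point energy, differs between starting point and saddle point: that difference is added to the electronic barrier. A correction of -3.4 kcal/mol leads from this step's barrier of 84.9 kcal/mol in electronic energy to 81.5 kcal/mol with zero-point energy. In the 194 steps counted for this class the median correction is -2.3 kcal/mol, four in five from -3.1 kcal/mol to -1.6 kcal/mol; this step's correction lies under that range. On a further step of the class take 2.3 kcal/mol off the electronic barrier and keep a margin of 0.8 kcal/mol: that held in at least four of five counted steps. What the median correction gives here, 82.6 kcal/mol, misses the computed 81.5 kcal/mol by 1.1 kcal/mol: outside the margin.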